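Start with the groups that sit on the reacting atoms, as drawn in this reaction: `COC(=O)[N-:5]/[N+:1](C)=[N:6]/C.N#CC[CH:9]=[CH2:8]>>COC(=O)[N:5]1[N:1](C)[N:6](C)[CH2:8][C@H:9]1CC#N`. The step drawn here, read from left to right, is a 1,3-dipolar cycloaddition of an azimine to an alkene.

The azimine `COC(=O)[N-:5]/[N+:1](C)=[N:6]/C` is a chain of three nitrogens. N5, at one end, carries the formal negative charge and a methoxycarbonyl group. N1, in the middle, carries the formal positive charge and a methyl group. N6, at the other end, carries a methyl group of its own and is joined to N1 by a double bond.

The alkene `N#CC[CH:9]=[CH2:8]` has its double bond at the end of the chain. C8 is a bare methylene end with two hydrogens. C9 carries one hydrogen and a cyanomethyl group: a methylene link stands between C9 and the cyano group, so the cyano group is one carbon away from the double bond.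

The drawn product tells which end goes to which. N6, the end with the methyl group, bonds to the methylene end: N6-C8 forms. N5, the end with the methoxycarbonyl group, bonds to the carbon with the side chain: N5-C9 forms. That makes two new bonds, and no atom loses a partner. N6-N1 drops to a single bond, and C8-C9 drops to a single bond.

What is new in `COC(=O)[N:5]1[C@H:9](CC#N)[CH2:8][N:6](C)[N:1]1C` is a saturated five-membered ring of three nitrogens in a row and two carbons, with no formal charges left. C9 now bears N5 as well as its hydrogen and cyanomethyl group, and it is drawn as a defined stereocentre. The cyano group and the methoxycarbonyl group come through unchanged.

Electronic energies in the gas phase, barriers from the complex of the two partners; both levels on geometries from B3LYP-D3(BJ)/def2-SVP. Counted from the separated molecules this step's barrier at B3LYP-D3(BJ)/def2-SVP is 1.7 kcal/mol: the two first bind to a complex 13.4 kcal/mol below them, and it is from that complex that the climb to the saddle point starts; so the barriers here count from it. One caution: in a basis of this size each partner borrows the other's basis functions once the two are close, which lowers the complex and the transition state by a few kcal/mol against the separated molecules (basis-set superposition). The barrier of this step: 15.1 kcal/mol at B3LYP-D3(BJ)/def2-SVP; 18.1 kcal/mol at B3LYP-D3(BJ)/def2-TZVP; the move, +3.0 kcal/mol. The class's own record, 186 steps computed alike: a median move of +2.9 kcal/mol, eight of ten from +2.0 kcal/mol to +3.9 kcal/mol: this step lies inside that span. What to allow for on a next step of this class computed alike: 1.0 kcal/mol around the barrier at B3LYP-D3(BJ)/def2-SVP with the class's median added, as in eight of ten or more of these steps. For this step too the sum came within the allowance: 18.0 kcal/mol, 0.1 kcal/mol from its barrier at B3LYP-D3(BJ)/def2-TZVP; without the median added the miss is 3.0 kcal/mol; this step is one of the 186 steps counted.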